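The question is which bonds change in `CC(=O)/[CH:9]=[N+:7](\C)[CH2-:8].NC(=O)[CH:3]=[CH2:4]>>CC(=O)[C@@H:9]1[N:7](C)[CH2:8][CH2:4][C@H:3]1C(N)=O` and how high the barrier of this step is.

One partner, `CC(=O)/[CH:9]=[N+:7](\C)[CH2-:8]`, is an azomethine ylide. C9 carries an acetyl group and one hydrogen, and a double bond joins it to N7. N7 bears a methyl group and the formal positive charge. C8 is a methylene end, bonded to N7, and it bears the formal negative charge. The other partner, `NC(=O)[CH:3]=[CH2:4]`, has a carbon-carbon double bond between C3 and C4. C3 carries a primary amide group and one hydrogen, and C4 is a methylene end with no substituent.

Now the product, `CC(=O)[C@@H:9]1[N:7](C)[CH2:8][CH2:4][C@H:3]1C(N)=O`. It is a pyrrolidine, a five-membered ring of four carbons and one nitrogen. Going round the ring from the nitrogen, N7 is bonded to C8, C8 to C4, C4 to C3, C3 to C9, and C9 back to N7. Each end of the ylide has thus gained a bond to a carbon of the other partner. C9-C3 forms and C8-C4 forms, so two bonds form, and both of them link the partners. C3-C4 and C9-N7 each drop to a single bond. The acetyl group stays on C9 and the amide group stays on C3, so these two groups stand on neighbouring ring carbons, and both of these carbons are stereocentres as drawn. N7 keeps its methyl group and is a neutral ring nitrogen, and both formal charges are gone. Nothing leaves: the product holds every atom of both partners. The three atoms C9, N7 and C8 of the ylide have added across the two atoms C3 and C4. The transition state of this step has the exo shape.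

Energies are electronic, at B3LYP-D3(BJ)/def2-SVP; the barrier is counted from the complex of the two partners; each number in a solvent rests on single points at the gas-phase geometries and is set against the gas phase; 0.5 kcal/mol or less counts as about the same. The calculation finds a barrier of 1.8 kcal/mol in the gas phase. In the conductor-like model acetonitrile raises the barrier by 0.8 kcal/mol and toluene raises it by 0.4 kcal/mol: the second counts as about the same as in the gas phase. In SMD acetonitrile raises the barrier by 0.5 kcal/mol and toluene raises it by 0.2 kcal/mol: both count as about the same as in the gas phase. Which of the two continuum models is used, the conductor-like one or SMD, moves the barrier by no more than 0.5 kcal/mol for either solvent. By charge is meant the IAO charge. The labelled atoms are C9, the carbon with the acetyl group; N7, the nitrogen with the methyl group; C8, the methylene end of the ylide; C3, the carbon with the amide group; and C4, the methylene end of the other partner: at them C9-C3 forms, C8-C4 forms, and C3-C4 and C9-N7 each drop to a single bond. At the transition state the labelled atoms bear about as much charge, signs aside, as at the reactant end of the path: within 0.10 e. Take the 8,461 steps computed alike whose labelled atoms bear about as much charge, signs aside, at the transition state, within 0.10 e: in every 100 of them acetonitrile in the conductor-like model lowers the barrier in 54, leaves it about the same in 33 and raises it in 13; this step is among the 13 with the higher barrier; in SMD acetonitrile leaves this step's barrier about the same.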